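Exam question: what does exchanging the methoxymethyl group of `COCC[C:6]1([O:7]C(C)C)[N:5]=[N:8]1` for the 1,3-dioxolan-2-yl group of `CC(C)OC1(CC2OCCO2)N=N1` do to the step in which each molecule gives off dinitrogen?

Two bonds have to break, C6-N5 and C6-N8, and the drawn reaction forms no new bond between separate fragments. For the methoxymethyl member the step is `COCC[C:6]1([O:7]C(C)C)[N:5]=[N:8]1>>COCC[C:6][O:7]C(C)C.[N:5]#[N:8]`, and for the 1,3-dioxolan-2-yl member it is `CC(C)[O:7][C:6]1(CC2OCCO2)[N:5]=[N:8]1>>CC(C)[O:7][C:6]CC1OCCO1.[N:5]#[N:8]`. N5-N8, drawn double in the reactant, stands triple in the departing dinitrogen. C6 keeps its bonds to O7 and to the methylene carbon. Each reactant holds a three-membered ring, and this ring is gone in the products.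

The one change lies outside that ring. C6 carries the methylene carbon, and the varied group hangs on this methylene. The atom of the varied group that binds the methylene stands two bonds from C6. The changed atoms are therefore neither reacting atoms nor neighbours of one. The methoxymethyl group offers a carbon with one oxygen on it, in an open chain. The 1,3-dioxolan-2-yl group offers a carbon with two oxygens on it, both in a five-membered ring. The isopropyl group on O7 is common to both members.

Three questions are open. What does a change at that distance do to the barrier? Where on the path does the transition state stand in each member? How far has each bond to C6 come, and what charges sit on the reacting atoms?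

The barrier comes up for answer at once. Unless something else is named, an energy here is an electronic energy at ωB97M-V/def2-TZVP on geometries from B3LYP-D3(BJ)/def2-SVP in the gas phase and a barrier is counted from the reactant at its lowest located minimum. For the exchange of the group, from the methoxymethyl member to the 1,3-dioxolan-2-yl member the barrier in electronic energy above the reactant at its lowest located minimum at ωB97M-V/def2-TZVP//B3LYP-D3(BJ)/def2-SVP in the gas phase goes down by 2.2 kcal/mol, from 31.6 kcal/mol to 29.4 kcal/mol.

Now each member's transition state, looked at through the atoms that react. Bond orders are Wiberg bond orders in the IAO basis and charges are IAO charges, at B3LYP-D3(BJ)/def2-SVP. As for its place on the path, the transition state is early in both members. C6 is the reacting atom that the methylene carbon touches, and both breaking bonds end there. The bonds to ask about are C6-N5 and then C6-N8, and the charges on C6, N5 and N8 come with them. Set side by side, the two members are about the same in the share of its change in bond order that C6-N5 has made, the share of its change in bond order that C6-N8 has made, the charge on C6, the charge on N5 and the charge on N8, all at the transition state.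

What remains is the end of the step, where each member has parted into dinitrogen and the fragment around C6. For these two ends, the reaction energy in electronic energy between the separate, relaxed molecules of the two sides at ωB97M-V/def2-TZVP//B3LYP-D3(BJ)/def2-SVP in the gas phase for the methoxymethyl member, -0.9 kcal/mol, and that for the 1,3-dioxolan-2-yl member, -1.3 kcal/mol, are about the same.

Finally, the energies from the geometry optimisation can stand beside the comparison of barriers given above: the barrier in electronic energy above the reactant at its lowest located minimum at B3LYP-D3(BJ)/def2-SVP in the gas phase for the 1,3-dioxolan-2-yl member, 27.5 kcal/mol, is lower than that for the methoxymethyl member, 30.2 kcal/mol.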